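What can be read off the drawings before any energy is named? The methylthio member is `C/[N+:1]([CH2-:7])=[CH:8]\c1ccc(F)cc1.CS[C:6]#[CH:2]>>CS[C:6]1=[CH:2][C@H:8](c2ccc(F)cc2)[N:1](C)[CH2:7]1`, and the bromo member is `C/[N+:1]([CH2-:7])=[CH:8]\c1ccc(F)cc1.Br[C:6]#[CH:2]>>C[N:1]1[CH2:7][C:6](Br)=[CH:2][C@@H:8]1c1ccc(F)cc1`. Both start from the ylide `[CH2-:7]/[N+:1](C)=[CH:8]/c1ccc(F)cc1`. Its N1 carries a methyl group and the formal positive charge, C7 is a methylene end with the formal negative charge, and C8 bears a hydrogen and the fluorinated aryl ring. The other partner is `[CH:2]#[C:6]SC` in one member and `[CH:2]#[C:6]Br` in the other. In each, C2 is the terminal alkyne carbon, and C6 carries the group that varies.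

Two bonds form, C8-C2 and C7-C6, and a ring of five atoms closes. The drawn products are `CS[C:6]1=[CH:2][C@H:8](c2ccc(F)cc2)[N:1](C)[CH2:7]1` and `C[N:1]1[CH2:7][C:6](Br)=[CH:2][C@@H:8]1c1ccc(F)cc1`, where C2-C6 is a ring double bond, N1-C8 has dropped to a single bond and the formal charges are gone. The one change therefore sits directly on an atom that gains a bond. The drawing leaves open what that change does, and how high either barrier stands.

The forecaster reasoned that the barrier would depend mainly on how well the alkyne accepts electron density from the ylide. It expected bromine to pull the acceptor orbital of the alkyne down and to make C6 and C2 more willing partners. It expected the sulfur lone pair of the methylthio group to push electron density into the triple bond and to raise that orbital. The forecaster concluded that the bromo member would have the lower barrier and also guessed the size of the gap.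

Now the barriers. The level is ωB97M-V/def2-TZVP//B3LYP-D3(BJ)/def2-SVP in the gas phase and the energies are given in electronic energy, unless something else is named; a barrier is counted from the separated molecules. The blind forecast that the bromo member would have the lower barrier does not hold: the barrier in electronic energy above the separated molecules at ωB97M-V/def2-TZVP//B3LYP-D3(BJ)/def2-SVP in the gas phase for the methylthio member, -4.9 kcal/mol, is lower than that for the bromo member, -2.2 kcal/mol. On the size of the gap, the blind forecast of 3.0 kcal/mol for the gap by which the bromo member would lie below the other, both barriers taken in electronic energy above the separated molecules at ωB97M-V/def2-TZVP//B3LYP-D3(BJ)/def2-SVP in the gas phase, came out 5.7 kcal/mol too large. How far apart, then, do the two members stand? The barrier in electronic energy above the separated molecules at ωB97M-V/def2-TZVP//B3LYP-D3(BJ)/def2-SVP in the gas phase of the methylthio member lies 2.7 kcal/mol below that of the bromo member.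

A sceptic next wants to see the transition states themselves. The varied group stands on C6. The next bond to ask about is C7-C6, then C8-C2. The bond orders are of Wiberg's kind, in the IAO basis, at B3LYP-D3(BJ)/def2-SVP. Where on the path does the saddle point lie? The transition state is early in both members. Does one new bond outrun the other in the bromo member? C7-C6 and C8-C2 are about equally far along at the transition state of the bromo member. What remains to compare between the two saddle points? The two members are about the same in the mean share of their change in bond order that the two forming bonds have made, the share of its change in bond order that C8-C2 has made, the share of its change in bond order that C7-C6 has made and the synchronicity, all at the transition state.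

Where does the step end? The reaction energy in electronic energy between the separate, relaxed molecules of the two sides at ωB97M-V/def2-TZVP//B3LYP-D3(BJ)/def2-SVP in the gas phase for the methylthio member, -92.1 kcal/mol, is higher than that for the bromo member, -96.7 kcal/mol.

Is one method enough to trust the comparison of barriers? The barrier in electronic energy above the separated molecules at B3LYP-D3(BJ)/def2-SVP in the gas phase for the bromo member, -3.7 kcal/mol, is higher than that for the methylthio member, -6.3 kcal/mol.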